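`CC(C)(C)[C@@H:6]1[O:7][C:1](=O)[C:3]1(C)C`

We start with what the board shows. The reactant has a four-membered ring. C3 carries two methyl groups, C6 carries a tert-butyl group and one hydrogen, and C1 carries the carbonyl oxygen outside the ring. O7 links C1 to C6. The step as drawn is `CC(C)(C)[C@@H:6]1[O:7][C:1](=O)[C:3]1(C)C>>CC(C)(C)[CH:6]=[C:3](C)C.O=[C:1]=[O:7]`. The step drawn here, read from left to right, is a loss of carbon dioxide from a beta-lactone ([2+2] cycloreversion to an alkene). Reading the labels, we see that C3-C1 breaks and C6-O7 breaks. C3-C6 rises to a double bond, and O7-C1 rises to a double bond as well.

The forecaster reasoned that C3-C1 would lengthen first and leave partial positive character on C3. The two methyl groups on C3 should stabilise that character. The tert-butyl group on C6 should burden the ring, and that burden should ease as the ring opens. The forecaster concluded that both effects would give a smaller barrier than a lactone without these groups would have. For the whole step, the forecaster reasoned that opening the ring would release energy. The very stable double bonds of carbon dioxide should add to that, and the alkyl groups on the new alkene should add further. The forecaster expected a clearly exothermic step in electronic energy.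

Before we write down any energy, we agree on terms: unless something else is named, an energy here is an electronic energy at ωB97M-V/def2-TZVP on geometries from B3LYP-D3(BJ)/def2-SVP in the gas phase, and a barrier is counted from the reactant at its lowest located minimum. The calculation gives the saddle point a barrier of 40.8 kcal/mol in electronic energy above the reactant at its lowest located minimum at ωB97M-V/def2-TZVP//B3LYP-D3(BJ)/def2-SVP in the gas phase. For the height of this saddle point, the blind forecast of 38.0 kcal/mol for the barrier in electronic energy above the reactant at its lowest located minimum at ωB97M-V/def2-TZVP//B3LYP-D3(BJ)/def2-SVP in the gas phase came out 2.8 kcal/mol too low.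

Now we walk through the kinds of energy for this one saddle point. We begin the list with a barrier of 38.4 kcal/mol in electronic energy with zero-point energy above the reactant at its lowest located minimum at ωB97M-V/def2-TZVP//B3LYP-D3(BJ)/def2-SVP in the gas phase. Next stands a barrier of 38.6 kcal/mol in enthalpy above the reactant at its lowest located minimum at ωB97M-V/def2-TZVP//B3LYP-D3(BJ)/def2-SVP in the gas phase. Then comes a barrier of 38.2 kcal/mol in free energy (harmonic, 1 atm) above the reactant at its lowest located minimum at ωB97M-V/def2-TZVP//B3LYP-D3(BJ)/def2-SVP in the gas phase. Beside it we place a barrier of 38.2 kcal/mol in free energy (low modes after Grimme, 1 atm) above the reactant at its lowest located minimum at ωB97M-V/def2-TZVP//B3LYP-D3(BJ)/def2-SVP in the gas phase. The standard state of a free energy for dissolved molecules is the agreed reference concentration at which each molecule's free energy is quoted, a fixed number of moles per litre. On that footing we have a barrier of 38.2 kcal/mol in free energy (harmonic, 1 M) above the reactant at its lowest located minimum at ωB97M-V/def2-TZVP//B3LYP-D3(BJ)/def2-SVP in the gas phase. Its neighbour on the board is a barrier of 38.2 kcal/mol in free energy (low modes after Grimme, 1 M) above the reactant at its lowest located minimum at ωB97M-V/def2-TZVP//B3LYP-D3(BJ)/def2-SVP in the gas phase.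

Now the starting point of the count. The minimum at the reactant end of the path is a starting point of its own, and from there we write a barrier of 40.8 kcal/mol in electronic energy above the minimum at the reactant end of the path at ωB97M-V/def2-TZVP//B3LYP-D3(BJ)/def2-SVP in the gas phase.

Last, we look at where the step leads. We find a reaction energy in electronic energy between the minima at the two ends of the path at ωB97M-V/def2-TZVP//B3LYP-D3(BJ)/def2-SVP in the gas phase that comes to -10.1 kcal/mol. We also have a reaction energy in electronic energy between the minima at the two ends of the path at B3LYP-D3(BJ)/def2-SVP in the gas phase that comes to -12.6 kcal/mol. We note a reaction energy in electronic energy between the separate, relaxed molecules of the two sides at ωB97M-V/def2-TZVP//B3LYP-D3(BJ)/def2-SVP in the gas phase that comes to -6.1 kcal/mol. The blind forecast of -20.0 kcal/mol for the reaction energy in electronic energy between the separate, relaxed molecules of the two sides at ωB97M-V/def2-TZVP//B3LYP-D3(BJ)/def2-SVP in the gas phase came out 13.9 kcal/mol too low.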